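`[O-][N+:5]([O-])=[CH:1]c1ccccn1.[CH2:8]=[O:7]`

Notes for later, on one reaction step. Start with what hangs on the reacting atoms. C1 carries one hydrogen, N5 and a pyridine ring, joined through the ring carbon right next to the ring nitrogen. N5 carries two oxygens besides C1, each drawn with a negative charge, and N5 itself has a formal plus charge, which leaves this partner with one net negative charge. C8 is the carbon of the other partner: two hydrogens and a double bond to O7, and nothing else. The reaction as drawn is `[O-][N+:5]([O-])=[CH:1]c1ccccn1.[CH2:8]=[O:7]>>O=[N+:5]([O-])[C@H:1](c1ccccn1)[CH2:8][O-:7]`.

As drawn, from left to right, this step is an addition of a nitronate to an aldehyde, the carbon-carbon step of the Henry reaction.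

Reading across the arrow, the one bond that forms is C1-C8. C1-N5 drops to a single bond, and C8-O7 drops to a single bond. On the right, O7 bears the negative charge, one oxygen on N5 is drawn with a double bond and the other stays negative, and C1 has four different neighbours: N5, C8, the ring carbon and a hydrogen. The pyridine ring is drawn alike on both sides. The drawing leaves the energies and the timing open, and those are what I want to track.

Ground rules for the energies: the level is B3LYP-D3(BJ)/ma-def2-SVP (with p functions on hydrogen) in a conductor-like polarizable continuum model of dimethyl sulfoxide and the energies are given in electronic energy, unless something else is named; a barrier is counted from the complex of the two partners; the geometries were optimised in that medium too. The bond orders are of Wiberg's kind, in the IAO basis. Along the path the bonds change in one stage.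

The bond to watch is C1-C8. At 28% of the stretch of the path in which the bonds change the electronic energy at B3LYP-D3(BJ)/ma-def2-SVP (with p functions on hydrogen) in a conductor-like polarizable continuum model of dimethyl sulfoxide is 2.1 kcal/mol above the complex of the two partners, with C1-C8 at 2.38 Å (bond order 0.16). Where on the stretch does C1-C8 reach the middle of its change? C1-C8 is half changed at 67% of the stretch of the path in which the bonds change. And where does the transition state lie? The transition state comes at 74% of that stretch, and judged by how far the bond changes have come, the transition state is late.

How high does it stand? The calculation has a 5.4 kcal/mol barrier in electronic energy above the complex of the two partners at B3LYP-D3(BJ)/ma-def2-SVP (with p functions on hydrogen) in a conductor-like polarizable continuum model of dimethyl sulfoxide for this step. A second level has a 5.6 kcal/mol barrier in electronic energy above the complex of the two partners at ωB97M-V/def2-TZVP//B3LYP-D3(BJ)/ma-def2-SVP (with p functions on hydrogen) in a conductor-like polarizable continuum model of dimethyl sulfoxide for the same transition state.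

Back to C1 and C8 for one more look. At 98% of the stretch of the path in which the bonds change the electronic energy at B3LYP-D3(BJ)/ma-def2-SVP (with p functions on hydrogen) in a conductor-like polarizable continuum model of dimethyl sulfoxide is 4.1 kcal/mol above the complex of the two partners, with C1-C8 at 1.68 Å (bond order 0.76). For the step as a whole the calculation reports a reaction energy of 3.7 kcal/mol in electronic energy between the minima at the two ends of the path at B3LYP-D3(BJ)/ma-def2-SVP (with p functions on hydrogen) in a conductor-like polarizable continuum model of dimethyl sulfoxide.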